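The sulfine `CC(C)/[CH:7]=[S+:2]/[O-:9]` carries an isopropyl group on C7, and S2 links C7 to O9, with a formal positive charge on S2 and a formal negative charge on O9. In `C=CC[CH:8]=[CH2:6]`, C8 bears the allyl group, while C6 is a bare methylene end. The step as drawn is `CC(C)/[CH:7]=[S+:2]/[O-:9].C=CC[CH:8]=[CH2:6]>>C=CC[C@H:8]1[C@H:7](C(C)C)[S:2][O:9][CH2:6]1`. Two bonds form, C7-C8 and O9-C6. C7-S2 drops to a single bond and C8-C6 drops to a single bond. The product `C=CC[C@@H:8]1[CH2:6][O:9][S:2][C@H:7]1C(C)C` holds a ring of five atoms, running C7, S2, O9, C6, C8, with the isopropyl group still on C7 and the allyl group still on C8, its terminal double bond untouched. The step drawn here, read from left to right, is a 1,3-dipolar cycloaddition of a sulfine (a thiocarbonyl oxide) to an alkene. This sulfine has two forms, and this step starts from the one with the larger group on carbon across from the oxygen; its barrier and reaction energy count from that form alone.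

The saddle point of this step is exo, with the allyl group as reference, and its reacting atoms form a ring of five atoms. It was located, along with the minima on both sides, at B3LYP-D3(BJ)/def2-SVP, and every other level named below is a single point on those geometries. How high does the barrier stand, and how far does the number differ from one level to the next? Here the level is B3LYP-D3(BJ)/def2-SVP in the gas phase, energies are told in electronic energy and a barrier is measured from the separated molecules, save where something else is named.

The calculation gives a 10.6 kcal/mol barrier in electronic energy above the separated molecules at B3LYP-D3(BJ)/def2-SVP in the gas phase. The first single point yields a 20.2 kcal/mol barrier in electronic energy above the separated molecules at B3LYP/6-31G(d)//B3LYP-D3(BJ)/def2-SVP in the gas phase. Two of the remaining levels share one functional and differ in basis set. One of this pair gives a 10.3 kcal/mol barrier in electronic energy above the separated molecules at PBE0-D3(BJ)/def2-SVP//B3LYP-D3(BJ)/def2-SVP in the gas phase. The other member yields a 17.9 kcal/mol barrier in electronic energy above the separated molecules at PBE0-D3(BJ)/def2-TZVP//B3LYP-D3(BJ)/def2-SVP in the gas phase. Two further functionals complete the series. With the first of them comes an 18.1 kcal/mol barrier in electronic energy above the separated molecules at ωB97X-D/6-311+G(d,p)//B3LYP-D3(BJ)/def2-SVP in the gas phase. With the second comes a 21.7 kcal/mol barrier in electronic energy above the separated molecules at ωB97M-V/def2-TZVP//B3LYP-D3(BJ)/def2-SVP in the gas phase.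

What energy separates the two sides of the step, and how far does that number differ across the same levels? At the head of the series stands a reaction energy that comes to -45.0 kcal/mol in electronic energy between the separate, relaxed molecules of the two sides at B3LYP-D3(BJ)/def2-SVP in the gas phase. The first single point yields a reaction energy that comes to -34.5 kcal/mol in electronic energy between the separate, relaxed molecules of the two sides at B3LYP/6-31G(d)//B3LYP-D3(BJ)/def2-SVP in the gas phase. The pair that shares a functional opens with a reaction energy that comes to -52.3 kcal/mol in electronic energy between the separate, relaxed molecules of the two sides at PBE0-D3(BJ)/def2-SVP//B3LYP-D3(BJ)/def2-SVP in the gas phase. Its second member yields a reaction energy that comes to -35.8 kcal/mol in electronic energy between the separate, relaxed molecules of the two sides at PBE0-D3(BJ)/def2-TZVP//B3LYP-D3(BJ)/def2-SVP in the gas phase. The two further functionals bring a reaction energy that comes to -43.2 kcal/mol in electronic energy between the separate, relaxed molecules of the two sides at ωB97X-D/6-311+G(d,p)//B3LYP-D3(BJ)/def2-SVP in the gas phase, and then a reaction energy that comes to -36.2 kcal/mol in electronic energy between the separate, relaxed molecules of the two sides at ωB97M-V/def2-TZVP//B3LYP-D3(BJ)/def2-SVP in the gas phase.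

How large is each shift of the barrier against the level of the geometries? In the same order, for the first single point, set against B3LYP-D3(BJ)/def2-SVP, B3LYP/6-31G(d)//B3LYP-D3(BJ)/def2-SVP raises the barrier, counted from the separated molecules, by 9.6 kcal/mol; both barriers are in electronic energy in the gas phase. Turning to the pair that shares one functional, set against B3LYP-D3(BJ)/def2-SVP, PBE0-D3(BJ)/def2-SVP//B3LYP-D3(BJ)/def2-SVP moves the barrier, counted from the separated molecules, by 0.3 kcal/mol: the two values count as about the same; both barriers are in electronic energy in the gas phase. For its second member, set against B3LYP-D3(BJ)/def2-SVP, PBE0-D3(BJ)/def2-TZVP//B3LYP-D3(BJ)/def2-SVP raises the barrier, counted from the separated molecules, by 7.3 kcal/mol; both barriers are in electronic energy in the gas phase. For the first of the two further functionals, set against B3LYP-D3(BJ)/def2-SVP, ωB97X-D/6-311+G(d,p)//B3LYP-D3(BJ)/def2-SVP raises the barrier, counted from the separated molecules, by 7.5 kcal/mol; both barriers are in electronic energy in the gas phase. At the end of the series, set against B3LYP-D3(BJ)/def2-SVP, ωB97M-V/def2-TZVP//B3LYP-D3(BJ)/def2-SVP raises the barrier, counted from the separated molecules, by 11.1 kcal/mol; both barriers are in electronic energy in the gas phase.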